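`C[C:4]1=[CH:8][C:3](=O)[C:6]1(O)O`

The bonds that change lie in a ring of four atoms, C4, C8, C3 and C6, which is the carbon ring of the reactant `C[C:4]1=[CH:8][C:3](=O)[C:6]1(O)O` itself. C4 carries a methyl group and is drawn with a double bond to C8, which bears one hydrogen. C3 is the carbon of the carbonyl group. C6 carries two hydroxyl groups and is joined by single bonds to both C3 and C4. In the product `C[C:4]([CH:8]=[C:3]=O)=[C:6](O)O` the ring is open and the four atoms form a chain. C6-C3 breaks. C6-C4 rises to a double bond, C4-C8 drops to a single bond, and C3-C8 rises to a double bond, so that C3 ends with two double bonds, one to C8 and one to its oxygen. The two hydroxyl groups stay on C6 and the methyl group stays on C4; no atom outside the ring changes its neighbours.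

Four changes in a ring of four atoms leave several things open. Do the four bonds change in one sweep, or does the path fall into separate parts? How long is C6-C3 at the top of the barrier, and where on the path does that top lie? How high is it?

To follow the ring opening, two conventions are needed. For the state of a bond, the bond orders are of Wiberg's kind, in the IAO basis. For the heights, unless something else is named, an energy here is an electronic energy at B3LYP-D3(BJ)/def2-SVP in the gas phase, and a barrier is counted from the minimum at the reactant end of the path.

The bond to watch is C6-C3, the only one that is lost outright. Its length and bond order are taken at a point in the opening part of the path: at 26% of the stretch of the path in which the bonds change the electronic energy at B3LYP-D3(BJ)/def2-SVP in the gas phase is 16.5 kcal/mol above the minimum at the reactant end of the path, with C6-C3 at 1.74 Å (bond order 0.76).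

Where does the bond reach the middle of its change? The calculation gives that C6-C3 is half changed at 58% of the stretch of the path in which the bonds change. The next thing to look for is the top of the energy profile. According to the calculation, the transition state lies at 63% of that stretch, and judged by how far the bond changes have come, the transition state is central.

Beyond the top, the same bond is again the thing to look at, now on the side of the open chain: at 75% of the stretch of the path in which the bonds change the electronic energy at B3LYP-D3(BJ)/def2-SVP in the gas phase is 27.3 kcal/mol above the minimum at the reactant end of the path, with C6-C3 at 2.23 Å (bond order 0.24).

The question of sequence among the four changes is settled by the profile of the bond orders as a whole: the calculation finds that along the path the bonds change in one stage.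

There remains the height of the top. For the ring opening the calculation gives a barrier of 29.4 kcal/mol in electronic energy above the minimum at the reactant end of the path at B3LYP-D3(BJ)/def2-SVP in the gas phase. On the same geometries, the second method gives a barrier of 34.2 kcal/mol in electronic energy above the minimum at the reactant end of the path at ωB97M-V/def2-TZVP//B3LYP-D3(BJ)/def2-SVP in the gas phase.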